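What does this step do to its two molecules, and how high is its barrier? The drawing `N#C[c:7]1[cH:3][cH:5]o[cH:9]1.C[C:1](c1ncco1)=[S:4]>>C[C@@:1]1(c2ncco2)[C@@H:9]2O[C@@H:5]([CH:3]=[C:7]2C#N)[S:4]1` places a cyano group on C7, the ring carbon bonded to C9, and a methyl group and an oxazole ring on C1, the carbon that carries the doubly bonded sulfur S4. As drawn, from left to right, this step is a hetero-Diels-Alder reaction of a diene with a thiocarbonyl compound. The furan `N#C[c:7]1[cH:3][cH:5]o[cH:9]1` supplies the diene: C9, C7, C3 and C5 in a row, with the ring oxygen bonded to both ends, C9 and C5. Each of these two ends carries one hydrogen. The thiocarbonyl compound `C[C:1](=[S:4])c1ncco1` supplies C1 and S4. Two bonds form: C9-C1 joins one end of the diene to the thiocarbonyl carbon, and C5-S4 joins the other end to sulfur. Within the furan ring, C9-C7 drops to a single bond and C3-C5 drops to a single bond, while C7-C3 rises to a double bond. C1-S4 drops to a single bond. The product `C[C@:1]1(c2ncco2)[S:4][C@@H:5]2[CH:3]=[C:7](C#N)[C@H:9]1O2` has a bridged bicyclic core: the oxygen bridges C5 and C9, C5 now bears sulfur, C9 now bears C1, and C1 is a saturated carbon with four single bonds. Measured from the separated molecules, the two barriers share one level, B3LYP-D3(BJ)/def2-SVP in the gas phase, which also gave geometries and harmonic frequencies; in this class two molecules meet at the saddle point. At absolute zero the vibrations still hold energy, the zero-point energy; its change up to the saddle point corrects the electronic barrier. This step shows 9.6 kcal/mol as electronic barrier and 10.7 kcal/mol with zero-point energy, hence a correction of +1.1 kcal/mol. Among 148 steps of this class the correction runs from +0.9 kcal/mol to +1.8 kcal/mol in four cases of five, with +1.4 kcal/mol as its median; the step told here lies inside that range. The rule to carry over: electronic barrier plus 1.4 kcal/mol gives the barrier with zero-point energy, within 0.5 kcal/mol for at least four in five counted steps. 9.6 kcal/mol plus 1.4 kcal/mol makes 11.0 kcal/mol; computed: 10.7 kcal/mol; the gap, 0.3 kcal/mol, lies inside the margin.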